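The whole step stands in one drawing: `C[N-:9][N+:1]#[C:6]C#N.COC(=O)[C:5]#[N:7]>>COC(=O)[c:5]1[n:9](C)[n:1][c:6](C#N)[n:7]1`. Partner A is `C[N-:9][N+:1]#[C:6]C#N`, which bears N1, C6 and N9, and partner B is `COC(=O)[C:5]#[N:7]`, which bears C5 and N7. On partner A, a methyl group sits on N9, which bears the formal negative charge, and a cyano group sits on C6. N1, between N9 and C6, bears the formal positive charge. On partner B, an ester group sits on C5, and N7 carries nothing but its triple bond to C5.

As drawn, from left to right, this step is a 1,3-dipolar cycloaddition of a nitrile imine to a cyano group.

What has to change? Two bonds form, C6-N7 and N9-C5. The product is `COC(=O)[c:5]1[n:7][c:6](C#N)[n:1][n:9]1C`, and it holds a five-membered ring. That ring runs from N9 through N1, C6, N7 and C5 and back to N9. The ester group on C5 now stands next to the methyl group on N9, and the cyano group remains on C6. Nothing in the drawing breaks outright: the atoms of C6-N1 and of N7-C5 stay joined and end up inside the ring.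

How long are the two new bonds at the saddle point? The optimised structure, with a single imaginary frequency of 339i cm-1, has lengths of 2.15 Å for C6-N7 and 2.24 Å for N9-C5 at the transition state. The finished ring has C6-N7 at 1.35 Å at the product end of the path and N9-C5 at 1.37 Å.

Lengths of two different bonds still leave their progress open. Charges are IAO charges and bond orders are Wiberg bond orders in the IAO basis, at B3LYP-D3(BJ)/def2-SVP. Is one new bond further along than the other by that measure? The saddle point has C6-N7 with a bond order of 0.26 at the transition state and N9-C5 with a bond order of 0.21. At the transition state, C6-N7 and N9-C5 are about equally far along.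

And the two drawn triple bonds? Here the calculation has C6-N1 with a bond order of 1.94 at the transition state and N7-C5 with a bond order of 2.61.

Where between the two ends does this point lie? The transition state is early, and the path has a single stage.

Which partner gives electrons on the way there? Partner A has given up 0.08 e of charge at the transition state, and partner B has taken up 0.08 e of charge at the transition state. What about the frontier orbitals of the separate partners? The gap from the HOMO of partner A to the LUMO of partner B at B3LYP-D3(BJ)/def2-SVP, 4.6 eV, is smaller than the gap from the HOMO of partner B to the LUMO of partner A at B3LYP-D3(BJ)/def2-SVP, 6.6 eV.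

How high is the climb to this point, and where does the step end? The setting, unless another is named: electronic energy, ωB97M-V/def2-TZVP//B3LYP-D3(BJ)/def2-SVP, the gas phase, with a barrier measured from the complex of the two partners. The calculation gives a 9.9 kcal/mol barrier at ωB97M-V/def2-TZVP//B3LYP-D3(BJ)/def2-SVP in the gas phase, in electronic energy, above the complex of the two partners. The step closes with a reaction energy of -90.5 kcal/mol at ωB97M-V/def2-TZVP//B3LYP-D3(BJ)/def2-SVP in the gas phase, in electronic energy, between the minima at the two ends of the path.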